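Which bonds have to be made and broken in `C1CC1[C:7]#[N+:3][O-:8].O=C/[CH:6]=[CH:4]/C(F)(F)F>>O=C[C@@H:6]1[O:8][N:3]=[C:7](C2CC2)[C@H:4]1C(F)(F)F`? The step drawn here, read from left to right, is a 1,3-dipolar cycloaddition of a nitrile oxide to an alkene. Two bonds have to be made, C7-C4 and O8-C6, and you will look in vain for a bond that comes apart completely: what gives way here are multiple bonds. C7-N3 drops to a double bond, and C4-C6 drops to a single bond.

What are the two molecules? Look at `[O-:8][N+:3]#[C:7]C1CC1`. It is a nitrile oxide that carries a cyclopropyl group, a three-membered carbon ring, on C7. You read a straight run of three atoms: C7 is triply bonded to N3, and N3, with its formal positive charge, carries O8, with its formal negative charge. The two ends of that run, C7 and O8, are the atoms that take up new bonds.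

Now look at `O=C/[CH:6]=[CH:4]/C(F)(F)F`. It is an aldehyde with a carbon-carbon double bond, C4-C6, drawn trans. C6 carries the aldehyde group and one hydrogen; C4 carries the trifluoromethyl group and one hydrogen.

Which end meets which? C4 meets C7, and C6 meets O8.

And what is new in `O=C[C@@H:6]1[O:8][N:3]=[C:7](C2CC2)[C@H:4]1C(F)(F)F`? It holds a five-membered ring made of one oxygen, one nitrogen and three carbons, and the formal charges are gone. C6 now bears O8, and C4 now bears C7; each keeps its own group and its hydrogen, and each is drawn as a stereocentre. The cyclopropyl group stays on C7.

Gas phase, electronic energies, barriers from the complex of the two partners; the geometries come from B3LYP-D3(BJ)/def2-SVP. From the separated molecules this step's barrier at B3LYP-D3(BJ)/def2-SVP reads 0.8 kcal/mol; they first bind to a complex 10.1 kcal/mol below them, and from that complex the barriers here are counted. Keep basis-set superposition in mind: with a double-zeta basis, partners that sit close use each other's basis functions, so the complex and the saddle point both come out a few kcal/mol too low relative to the separated molecules. At B3LYP-D3(BJ)/def2-SVP this step's barrier is 10.9 kcal/mol, at B3LYP-D3(BJ)/def2-TZVP 12.4 kcal/mol: a move by +1.5 kcal/mol. The class's own record, 1,474 steps computed alike: a median move of +0.7 kcal/mol, eight of ten from +0.1 kcal/mol to +1.2 kcal/mol: this step lies over the upper end of that span. What to allow for on a next step of this class computed alike: 0.6 kcal/mol around the barrier at B3LYP-D3(BJ)/def2-SVP with the class's median added, as in eight of ten or more of these steps. For this step the sum did not come within the allowance: 11.6 kcal/mol, 0.8 kcal/mol from its barrier at B3LYP-D3(BJ)/def2-TZVP; with nothing added the two barriers lie 1.5 kcal/mol apart; this step is itself among the 1,474 steps counted.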